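Across this step every bond stays in place, and the start and the end carry the identical drawing. We put up `c1(c(c[c:8](-[c:6]2[c:7]([n:2]c[nH]2)-[c:3]2[c:1](F)ccc[cH:4]2)cc1)O)OC`, molecule A, and `c1[cH:15][c:17]([c:14](cc1)[F:10])-[n:13]1[c:16](c2c(CCCC2=O)[n:9]1)-[c:11]1cc(c(Cl)c[cH:12]1)Cl`, molecule B. Each shows a biaryl-type turn through the plane. On the board, each moving bond leaves an azole ring and enters a fluorophenyl ring, and the azole atom next door carries a further aryl ring. The coordinates and energies were computed with a neural network potential, OrbMol v2. What differs is the azole end of the moving bond: C7 is a ring carbon of an imidazole, while N13 is a ring nitrogen of a pyrazole fused to a cyclohexanone ring.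

We start with molecule A and read around its axis. Of the four atoms beside the axis of molecule A, C6 bears an aryl ring, N2 is bare, C1 bears a fluorine and C4 bears a hydrogen. The imidazole keeps its hydrogen on the other nitrogen, the atom bonded to C6. What happens as the rings pass through the plane? In the flat form of molecule A C6 lines up with C4, and N2 with C1. The twist about C7-C3 of molecule A moves from about 50° through 1° in the transition structure to about 50°. On the edge where C6 of molecule A faces C4, the closest contact at the transition state is C8···H4 at 2.39 Å. The group joined through C8-C6 of molecule A turns as well. That partner is the phenyl ring with its methoxy and hydroxy groups.

Now we walk the same route around molecule B. Around N13-C17 of molecule B, N9 is bare, C16 bears an aryl ring, C15 bears a hydrogen and C14 bears a fluorine. Inside the pyrazole, N9 is bonded to N13, and the ketone carbon hangs on the fusion carbon beside C16. In the flat form of molecule B C16 lines up with C15, and N9 with C14. The twist of one ring against the other of molecule B goes from about 70° at the start to 0° at the saddle and to about 65° at the end. At the saddle point the dihedral angle C16-N13-C17-C14 of molecule B comes to 180°. On the edge where C16 of molecule B faces C15, the closest contact at the transition state is C11···H15 at 2.25 Å. Where N9 of molecule B passes C14, the nearest approach is N9···F10 at 2.56 Å. At the start N13-C17 of molecule B is 1.42 Å, at the transition state 1.43 Å, at the end 1.42 Å. The angle C16-N13-C17 of molecule B moves from 127° through 130° in the transition structure to 127°. C16-C11 of molecule B turns as well on the way. Here the partner is the dichlorophenyl ring, with its chlorines on adjacent ring carbons.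

With both routes drawn, we turn to the energies. Counting starts at the starting form, in gas-phase electronic energy. We write up a climb of 4.3 kcal/mol to the saddle point for molecule A and a barrier of 9.5 kcal/mol for molecule B. A single starting conformer stands behind each barrier. The end of molecule A lies at 0.3 kcal/mol against the start, which counts as level. The end minus the start of molecule B comes to 0.4 kcal/mol, and the two count as level. The potential aims to copy ωB97M-V in def2-TZVPD. On the board we now have a full path for each drawing, from start to end. Each molecule has one located transition state here, and others may exist. Which of our pair pays the bigger price for the passage? From molecule A to molecule B the barrier goes up by 5.2 kcal/mol. Our fluorophenyl partner stays in both drawings, yet the azole, its aryl neighbour and the atom at the axis all change. These are different molecules, so a gap in barrier need not come from the axis alone.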